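Start with the groups on the reacting atoms, as you see them drawn in this step: `C/[N:5]=[CH:9]/[O:4][C:6](=O)c1ccc(Cl)cc1>>C[N:5]([CH:9]=[O:4])[C:6](=O)c1ccc(Cl)cc1`. As drawn, from left to right, this step is a Mumm rearrangement. What sits on N5 on the left? A methyl group, and a double bond to C9. And what about C9? It carries one hydrogen, and its remaining bond runs to O4. O4 links C9 to C6, the carbonyl carbon of an acyl group, and C6 also carries a benzene ring whose chlorine stands para to the ring carbon bonded to C6. You can read this left-hand molecule as an imine whose carbon bears an acyloxy group. Now look at the right side. There N5 bears three carbons: the methyl carbon, C9 and C6. C9 is a formyl carbon, O4 is the oxygen of that formyl group, and C6 belongs to a para-chlorobenzoyl group. The product is an imide, with two carbonyl groups on one nitrogen. Which bonds are new, and which are gone? N5-C6 forms. O4-C6 breaks, and C6 passes from O4 to N5. C9-O4 rises to a double bond, and C9-N5 drops to a single bond. Electronic energies in the gas phase are used throughout; one set of geometries, optimised at B3LYP-D3(BJ)/def2-SVP, serves both levels; a reaction energy is the difference between the reactant and the product, each at its lowest located minimum. From B3LYP-D3(BJ)/def2-SVP to B3LYP-D3(BJ)/def2-TZVP this step's reaction energy goes from -19.2 kcal/mol to -18.3 kcal/mol; that is a shift of +0.9 kcal/mol. Among the 147 steps counted for this class, the median shift is +2.1 kcal/mol and eight of ten fall between +1.2 kcal/mol and +2.8 kcal/mol; this step, one of those counted, lies under that span. Given a further step of the class, add 2.1 kcal/mol to the value at B3LYP-D3(BJ)/def2-SVP, and the result estimates its reaction energy at B3LYP-D3(BJ)/def2-TZVP, with a margin of 0.9 kcal/mol, as far as that span reaches from the median; it is the shift's spread that the margin measures: how near either level comes to the true value is another matter. Worked on this step, -19.2 kcal/mol plus 2.1 kcal/mol makes -17.1 kcal/mol; at B3LYP-D3(BJ)/def2-TZVP the calculation gives -18.3 kcal/mol; 1.2 kcal/mol apart, outside the margin.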